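`C[Si](C)(C)O[C@@H:7]1[CH:3]=[CH:8][CH2:6][S:4]1(=O)=O`

A trimethylsilyloxy group sits on C7, right beside the sulfone sulfur S4, in the reaction drawn as `C[Si](C)(C)O[C@@H:7]1[CH:3]=[CH:8][CH2:6][S:4]1(=O)=O>>C[Si](C)(C)O/[CH:7]=[CH:3]\[CH:8]=[CH2:6].O=[S:4]=O`.

The step drawn here, read from left to right, is a cheletropic loss of sulfur dioxide from a 3-sulfolene to a diene.

What does the ring of the reactant hold? The ring of `C[Si](C)(C)O[C@@H:7]1[CH:3]=[CH:8][CH2:6][S:4]1(=O)=O` has five atoms, in the order S4, C7, C3, C8, C6, and back to S4. The sulfur S4 bears two oxygens outside the ring and is bonded to the carbons C7 and C6. C7 carries one hydrogen and the oxygen of the silyloxy group, whose silicon bears three methyl groups. C7 is the one stereocentre as drawn. C6 is a methylene group with two hydrogens. C3 and C8 carry one hydrogen each and share the one carbon-carbon double bond of the ring.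

Which bonds to sulfur are lost? Two bonds break, and both are at S4: C7-S4 breaks and C6-S4 breaks. S4 departs with its two oxygens as `O=S=O`, a molecule with no carbon in it.

What becomes of the four ring carbons? They remain joined as the chain C7, C3, C8, C6. C7-C3 rises to a double bond, C8-C6 rises to a double bond, and C3-C8 drops to a single bond. The oxygen on C7 and its silicon keep all their bonds.

What is new in the product? In `[CH2:6]=[CH:8]/[CH:3]=[CH:7]\O[Si](C)(C)C` the ring is gone and an open chain with two carbon-carbon double bonds stands in its place. C6 is now a methylene end, and C7 is a doubly bonded carbon with its hydrogen and silyloxy group, drawn with the oxygen cis to C8.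

Counted from the reactant at its lowest located minimum: electronic energies, gas phase, geometries from B3LYP-D3(BJ)/def2-SVP throughout.

From B3LYP/def2-SVP to B3LYP-D3(BJ)/def2-SVP this step's barrier goes from 14.6 kcal/mol to 14.4 kcal/mol: by -0.2 kcal/mol.

Eight of ten of the 477 steps of its class computed alike show a move between -1.0 kcal/mol and +1.1 kcal/mol, with a median of 0.0 kcal/mol: this step lies inside that span.

Between B3LYP/def2-SVP and B3LYP-D3(BJ)/def2-SVP the class's median move is small, 0.0 kcal/mol: on a next step of this class computed alike it is the allowance that counts: 1.1 kcal/mol around the barrier at B3LYP/def2-SVP with the median added, as in eight of ten or more of these steps.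

For this step the sum is 14.6 kcal/mol and the barrier at B3LYP-D3(BJ)/def2-SVP 14.4 kcal/mol: 0.2 kcal/mol apart, within the allowance. With the geometries unchanged, a better level, ωB97M-V/def2-TZVP, gives this step a barrier of 28.3 kcal/mol.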